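In `C[c:9]1nc[cH:7][n:2][n:4]1.CC(C)[C:8]#[CH:1]>>CC(C)[c:8]1[c:9](C)nc[cH:7][cH:1]1.[N:2]#[N:4]`, the bonds to be made are C9-C8 and C7-C1, and the bonds to be broken are C9-N4 and N2-C7. As drawn, from left to right, this step is a Diels-Alder reaction of a triazine or pyridazine with an alkyne in which dinitrogen leaves in the same kinetic step. From the saddle point the path followed at this level leads down to the aromatic ring and dinitrogen and passes the bicyclic adduct's geometry without stopping at a minimum. The first reactant, `C[c:9]1nc[cH:7][n:2][n:4]1`, is a triazine: a six-membered ring of three carbon atoms and three nitrogen atoms, with a methyl group on one ring carbon. N2 and N4 are neighbours in that ring, N4 is bonded to C9, and N2 is bonded to C7. C9 carries the methyl group and stands between N4 and the third ring nitrogen, while C7 carries a hydrogen and stands between N2 and a ring carbon that also bears a hydrogen. The second reactant, `[CH:1]#[C:8]C(C)C`, is a terminal alkyne: C1 carries a hydrogen and C8 carries an isopropyl group. Two molecules stand on the product side: `C[c:9]1nc[cH:7][cH:1][c:8]1C(C)C` is a pyridine, a six-membered ring with one nitrogen atom, and `[N:2]#[N:4]` is dinitrogen. The new bond C9-C8 puts the methyl group and the isopropyl group on neighbouring ring carbons of the pyridine, and the new bond C7-C1 links two ring carbons that each bear a hydrogen. C9-N4 and N2-C7 are gone, and N2 and N4 form the dinitrogen molecule, joined by a triple bond. C8-C1, a triple bond in the alkyne, is a ring bond in the pyridine. The geometries come from B3LYP-D3(BJ)/def2-SVP and stay the same at both levels; a reaction energy is the difference between the separate, relaxed molecules of the two sides; the comparison is of electronic energies in the gas phase. This step's reaction energy is -95.3 kcal/mol at B3LYP-D3(BJ)/def2-SVP and -94.0 kcal/mol at B3LYP-D3(BJ)/def2-TZVP: a shift of +1.3 kcal/mol. Among the 156 steps counted for this class, the shift has its median at +1.0 kcal/mol; 0.0 kcal/mol to +1.7 kcal/mol holds eight of ten; among those counted, this step lies inside that span. With a further step of this class in hand, add 1.0 kcal/mol to its reaction energy at B3LYP-D3(BJ)/def2-SVP to estimate the one at B3LYP-D3(BJ)/def2-TZVP, give or take 1.0 kcal/mol, as far as that span reaches from the median; that margin is on the change of level alone. This step by the rule: -95.3 kcal/mol plus 1.0 kcal/mol comes to -94.3 kcal/mol; the value computed at B3LYP-D3(BJ)/def2-TZVP is -94.0 kcal/mol, 0.3 kcal/mol away, inside the margin.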